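`COC(OC)[N+:5]([BH3-:3])=[CH2:4]`

Start with the nitrogen, N5, and ask what sits on it. It carries a dimethoxymethyl group, a boron, B3, with three hydrogens, and a methylene end, C4, joined by a double bond; N5 has a formal plus charge and B3 a formal minus charge. The reaction as drawn is `COC(OC)[N+:5]([BH3-:3])=[CH2:4]>>COC(OC)[N:5]([BH2:3])[CH3:4]`.

As drawn, from left to right, this step is a hydride shift from boron to carbon in the Lewis adduct of a borane and an imine. The step starts from the Lewis adduct of the borane and the imine, and the B-N bond stays; the saddle point and the path are computed here for that adduct alone, in the gas phase.

Now read the changes off the two drawings. Which hydrogen changes partner? It is H3, one of the three on B3. The B3-H3 bond breaks, the H3-C4 bond forms, and the C4-N5 bond drops to a single bond. What is new in the product? C4 is now a methyl carbon with the new H3-C4 bond, B3 bears two hydrogens, and the formal charges on N5 and B3 are gone.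

The class here is one where one molecule passes through the saddle point; the barriers stand above the reactant at its lowest located minimum, and B3LYP-D3(BJ)/def2-SVP, gas phase, supplied energies, geometries and harmonic frequencies. At absolute zero the vibrations still hold energy, the zero-point energy; its change up to the saddle point corrects the electronic barrier. This step's correction, -1.2 kcal/mol, is the barrier with zero-point energy, 26.0 kcal/mol, less the electronic barrier, 27.2 kcal/mol. A median correction of -1.4 kcal/mol comes from 108 counted steps of the class; the range -1.7 kcal/mol to -0.9 kcal/mol covers four of five; the step told here lies inside that range. Once 1.4 kcal/mol was taken off, the electronic barrier came within the margin, 0.5 kcal/mol, of the barrier with zero-point energy in at least four of five counted steps; estimate a further step likewise. The rule's answer for this step is 25.8 kcal/mol, the calculated barrier 26.0 kcal/mol; they part by 0.2 kcal/mol: inside the margin.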